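`C[CH2:4][OH:3].FC(F)(F)[C:5](C1OCCO1)=[O:8]>>C[CH:4]=[O:3].FC(F)(F)[C@H:5](C1OCCO1)[OH:8]`

`C[CH2:4][OH:3].FC(F)[C:5](C(F)(F)F)=[O:8]>>C[CH:4]=[O:3].FC(F)[C@@H:5](C(F)(F)F)[OH:8]`

Taken from left to right as drawn, each of the two reactions is an uncatalysed transfer of two hydrogens from an alcohol to a carbonyl group.

The alcohol on the left-hand side is ethanol in both reactions, and the aldehyde on the right-hand side is acetaldehyde in both. The atom labels mean the same in both as well. Ethanol's carbon C4 carries O3 and H4, and O3 carries H3. Beside ethanol on the left stands a ketone with C5 as its carbonyl carbon and O8 as its carbonyl oxygen, and a trifluoromethyl group is one of the two groups on C5. On the right, acetaldehyde stands beside a secondary alcohol, with O8 as its hydroxyl oxygen on C5. The right-hand side has two bonds that the left-hand side lacks, H4-C5 and H3-O8. Two bonds of the left-hand side are gone, H4-C4 and O3-H3. C4-O3 rises to a double bond, and C5-O8 drops to a single bond. The one changed group is the second group on C5. In the 1,3-dioxolan-2-yl member it is a five-membered ring with two oxygens, joined to C5 through the ring carbon between them. In the difluoromethyl member it is a difluoromethyl group. On both sides of each reaction, this group sits directly on C5, an atom whose bonds change.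

Neither kind of energy has structures of its own: structures and harmonic frequencies are those of B3LYP-D3(BJ)/def2-SVP; the reaction energies compared come from the single level B3LYP-D3(BJ)/def2-SVP, for the gas phase; both reaction energies are defined alike: the difference between the separate, relaxed molecules of the two sides, with the left-hand side subtracted; a difference of 1.0 kcal/mol or less is too close to call; above that, the lower reaction energy is the more negative or less positive one; the conditions behind a free energy are an ideal gas at 1 atm for each molecule, and 298.15 K.

In electronic energy the reaction energy of the 1,3-dioxolan-2-yl member is -12.5 kcal/mol and that of the difluoromethyl member -13.2 kcal/mol: a difference of 0.7 kcal/mol, too close to call.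

For the reaction energy in free energy the calculation returns -11.8 kcal/mol for the 1,3-dioxolan-2-yl member and -13.0 kcal/mol for the difluoromethyl member: a difference of 1.2 kcal/mol, and the difluoromethyl member lies lower.

The difluoromethyl member's reaction energy less the 1,3-dioxolan-2-yl member's equals the energy of an exchange on paper, in which the difluoromethyl member's reaction runs forwards and the 1,3-dioxolan-2-yl member's backwards.

As the kind of energy changes, the 1,3-dioxolan-2-yl member's reaction energy shifts by +0.7 kcal/mol, the difluoromethyl member's by +0.2 kcal/mol; that takes the difference from -0.7 kcal/mol to -1.2 kcal/mol: a change of 0.5 kcal/mol.

For this class the count runs over 242 pairs, which draw on 215 reactions: one reaction energy shifts by 0.9 kcal/mol and a pair's difference by 0.4 kcal/mol (median sizes); in eight pairs out of ten the difference changes by 0.9 kcal/mol at most; 153 pairs can be ranked in electronic energy, and in free energy the ranking is unchanged in 142, reversed in none and lost, as too close, in 11; this pair is one of the pairs counted for the class.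

In the case of one more pair from this class, the difference in electronic energy is kept as the estimate in free energy, with 0.9 kcal/mol either way covering eight cases out of ten; the lower member stays the lower in 142 of 153 pairs that can be ranked; single reaction energies are shifted at least twice as much, 0.9 kcal/mol against 0.4 kcal/mol in the median; the counts compare one setting with the other and give no verdict on the harmonic treatment.

The rule, applied to this pair, misses by 0.5 kcal/mol, within the 0.9 kcal/mol allowed; and a ranking is possible in free energy (the difluoromethyl member lower) but not in electronic energy.

How often such an estimate holds was counted on some computed cases of the class; for further cases it may hold less often.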